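I begin with what is drawn. The hydrogen member is `C#[C:2][CH2:3][CH:5](C)[C:9](C)=O`, and the whole step reads `C#[C:2][CH2:3][CH:5](C)[C:9](C)=O>>C[CH:5]=[CH2:3].C#[C:2][C:9](C)=O`. C3 bears the alkynyl carbon C2 on one side and C5 on the other. C5 bears a methyl group and the acetyl carbon C9. The methyl member is `C#[C:2][CH:3](C)[CH:5](C)[C:9](C)=O`, and its step reads `C#[C:2][CH:3](C)[CH:5](C)[C:9](C)=O>>C/[CH:3]=[CH:5]\C.C#[C:2][C:9](C)=O`. I compare the two drawings atom by atom. The one change is on C3: a hydrogen there is replaced by a methyl group. C3 is itself a reacting atom, the one that gives up its bond to C2.

Next I list what must change between the reactant and the products. C3-C2 breaks. C5-C9 breaks. C9-C2 forms. C5-C3 rises to a double bond. The four reacting atoms form a ring of four atoms at the transition state. The products are an alkene and the ynone `C#CC(C)=O`; the alkene is `C=CC` for hydrogen and `C/C=C\C` for methyl.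

What would one expect from the structures alone? The forecaster reasoned that C3 changes hybridisation and carries unpaired or partial charge at the saddle point. It reasoned that a methyl group on such a carbon should stabilise it and should feed electron density into the weakening bond toward C2. The forecaster thought that the extra methyl group, next to the methyl on C5 and the acetyl group, would destabilise the reactant somewhat. It also expected the added substitution of the product alkene to be felt at the saddle point. The cis pair of methyl groups was expected to count against this by a small amount. The forecaster concluded that the methyl member would have the lower barrier, with a moderate gap.

I need energies now, and I fix the convention: the level is B3LYP-D3/TZVP in the gas phase and the energies are given in electronic energy, unless something else is named; a barrier is counted from the reactant as the data set optimised it on its own. The energies are the RGD1 data set's own, at B3LYP-D3/TZVP; the set assigned each saddle point to its reaction with a trained classifier and reports no path followed from any of them at a DFT level; bond orders and charges are ours, at B3LYP-D3(BJ)/def2-SVP on the data set's geometries. On which member: the blind forecast that the methyl member would have the lower barrier holds: the barrier in electronic energy at B3LYP-D3/TZVP in the gas phase (above the reactant as the data set optimised it on its own) for the methyl member, 80.5 kcal/mol, is lower than that for the hydrogen member, 85.8 kcal/mol. I write the difference down: the barrier in electronic energy at B3LYP-D3/TZVP in the gas phase (above the reactant as the data set optimised it on its own) of the methyl member lies 5.3 kcal/mol below that of the hydrogen member. As for its size, the blind forecast of 2.5 kcal/mol for the gap by which the methyl member would lie below the other, both barriers taken in electronic energy at B3LYP-D3/TZVP in the gas phase (above the reactant as the data set optimised it on its own), came out 2.8 kcal/mol too small.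

Now where the step finishes. I find that the reaction energy in electronic energy at B3LYP-D3/TZVP in the gas phase (between the molecules of the two sides, each as the data set optimised it on its own) for the hydrogen member, 25.7 kcal/mol, and that for the methyl member, 24.8 kcal/mol, are about the same.

Then the two saddle points. A word on the measure: the bond orders are of Wiberg's kind, in the IAO basis, at B3LYP-D3(BJ)/def2-SVP on the data set's geometries. I clear the common ground, where the two members are about the same in the mean share of their change in bond order that the three forming and breaking bonds have made and the share of its change in bond order that C9-C2 has made, all at the transition state. Also, the transition state is central in both members.

The methyl group stands on C3. The bond I ask about next is C3-C2. In the calculation, the share of its change in bond order that C3-C2 has made at the transition state of the hydrogen member, 60%, is smaller than that at the transition state of the methyl member, 66%. Then the other breaking bond, one carbon further from the change. For C5-C9, the share of its change in bond order that C5-C9 has made at the transition state of the hydrogen member, 38%, is larger than that at the transition state of the methyl member, 28%. Within each member I set the two breaking bonds side by side: at the transition state of the hydrogen member, C3-C2 is further along than C5-C9, and C3-C2 is further along than C5-C9 at the transition state of the methyl member. The forming bond against C5-C9: at the transition state of the hydrogen member, C9-C2 is further along than C5-C9, and at the transition state of the methyl member, C9-C2 is further along than C5-C9. On how evenly the bonds change, the synchronicity at the transition state of the methyl member, 0.76, is smaller than that at the transition state of the hydrogen member, 0.84.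

Which share at the transition state goes with the barrier in this pair?

In this pair the lower barrier in electronic energy at B3LYP-D3/TZVP in the gas phase goes with the smaller share of its change in bond order that C5-C9 has made at the transition state.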